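`CO[c:7]1o[cH:3][cH:6][cH:1]1.C/[CH:5]=[CH:4]\C#N`

Two furans meet the same partner, `C/[CH:5]=[CH:4]\C#N`, and they differ only in the group on C7: the methoxy member starts from `CO[c:7]1[cH:1][cH:6][cH:3]o1`, the chloro member from `Cl[c:7]1[cH:1][cH:6][cH:3]o1`. C7 is a ring carbon next to the ring oxygen, and it gains a bond in the reaction, which puts the changed group directly on a reacting atom. C3 stands on the other side of that oxygen and carries a hydrogen. In the partner, C4 bears the cyano group and C5 bears the methyl group. Two bonds form: C7-C4 and C3-C5. Across the furan ring, C1-C6 rises to a double bond, while C7-C1 and C6-C3 drop to single bonds. C4-C5 drops to a single bond as well.

From these structures one would expect the furan to be the electron-rich partner and the cyano group to pull electron density out of the alkene. A more electron-rich furan should then have the lower barrier. The forecaster reasoned that a methoxy group on C7 would be a powerful donor through its oxygen lone pair. It thought that chlorine would be a weak donor whose inductive withdrawal would roughly cancel its lone-pair donation. The forecaster concluded that the methoxy member would have the lower barrier. It also judged how wide the gap would be.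

Energies are given in electronic energy at ωB97M-V/def2-TZVP//B3LYP-D3(BJ)/def2-SVP in the gas phase, unless something else is named, and a barrier is counted from the separated molecules. The blind forecast that the methoxy member would have the lower barrier holds: the barrier in electronic energy above the separated molecules at ωB97M-V/def2-TZVP//B3LYP-D3(BJ)/def2-SVP in the gas phase for the chloro member, 20.4 kcal/mol, is higher than that for the methoxy member, 17.4 kcal/mol. On the size of the difference, the blind forecast of 4.0 kcal/mol for the gap by which the methoxy member would lie below the other, both barriers taken in electronic energy above the separated molecules at ωB97M-V/def2-TZVP//B3LYP-D3(BJ)/def2-SVP in the gas phase, came out 1.0 kcal/mol too large, which counts as a hit. The barrier in electronic energy above the separated molecules at ωB97M-V/def2-TZVP//B3LYP-D3(BJ)/def2-SVP in the gas phase of the chloro member lies 3.0 kcal/mol above that of the methoxy member.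

In both members the reacting atoms form a ring of six atoms at the transition state, and the shape is endo. For what stands at these structures, the bond orders are of Wiberg's kind, in the IAO basis and the charges are IAO charges, at B3LYP-D3(BJ)/def2-SVP. The group sits on C7, and the bond from that carbon to C4 is the one to look at now. C7-C4 at the transition state of the methoxy member, 2.40 Å, is longer than that bond at the transition state of the chloro member, 2.28 Å. The other new bond is C3-C5, at the far side of the ring oxygen. C3-C5 at the transition state of the chloro member, 1.98 Å, is longer than that bond at the transition state of the methoxy member, 1.90 Å. Within each member the two new bonds can then be set side by side. C7-C4 at the transition state of the methoxy member, 2.40 Å, is longer than C3-C5, 1.90 Å, and C3-C5 is further along than C7-C4 at the transition state of the methoxy member. C7-C4 at the transition state of the chloro member, 2.28 Å, is longer than C3-C5, 1.98 Å. On the position along the path, the transition state is central in both members.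

The charges come next, beginning with C7, the carbon that carries the changed group. The charge on C7 at the transition state of the chloro member, 0.17 e, is more negative than that at the transition state of the methoxy member, 0.41 e. Its partner in the new bond is C4, the carbon with the cyano group. The charge on C4 at the transition state of the methoxy member, -0.29 e, is more negative than that at the transition state of the chloro member, -0.23 e. At the remaining two carbons of the new bonds, the two members are about the same in the charge on C3 and the charge on C5, all at the transition state.

The step ends at the products `CO[C@]12C=C[C@H](O1)[C@@H](C)[C@H]2C#N` and `C[C@@H]1[C@@H]2C=C[C@@](Cl)(O2)[C@@H]1C#N`. For this end of the step, the reaction energy in electronic energy between the separate, relaxed molecules of the two sides at ωB97M-V/def2-TZVP//B3LYP-D3(BJ)/def2-SVP in the gas phase for the methoxy member, -15.9 kcal/mol, is lower than that for the chloro member, -14.5 kcal/mol. Elsewhere in the calculation, the barrier in electronic energy above the separated molecules at B3LYP-D3(BJ)/def2-SVP in the gas phase for the methoxy member, 13.6 kcal/mol, is lower than that for the chloro member, 16.8 kcal/mol.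

How does the barrier go with the C3-C5 distance at the transition state?

In this pair the lower barrier in electronic energy above the separated molecules at ωB97M-V/def2-TZVP//B3LYP-D3(BJ)/def2-SVP in the gas phase goes with the shorter C3-C5 distance at the transition state.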